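How high is the barrier of the step `COC(=O)[C:1](C)=[N+:4]=[N-:6].C[C:2]#[C:5]c1ncco1>>COC(=O)[C@@:1]1(C)[N:4]=[N:6][C:5](c2ncco2)=[C:2]1C`, how long are its two forming bonds at the transition state, and where on the path does that transition state stand?

The forecaster had the structures, the bonds that change, the level, the medium and the question in front of it, and it had no number of the calculation. As drawn, from left to right, this step is a 1,3-dipolar cycloaddition of a diazo compound to an alkyne. Partner A is `COC(=O)[C:1](C)=[N+:4]=[N-:6]`, which bears C1, N4 and N6, and partner B is `C[C:2]#[C:5]c1ncco1`, which bears C2 and C5. In partner A, C1 carries a methyl group and the ester group, and N4 stands between C1 and N6. In partner B, C2 and C5 are the two carbons of the triple bond; C2 carries a methyl group and C5 carries the oxazole ring. Two bonds form, C1-C2 and N6-C5, and a five-membered ring closes. In the drawn product, C1-N4 is a single bond, while N4-N6 and C2-C5 are double bonds.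

The forecaster judged that C1 would remain the nucleophilic end of the diazo unit. The forecaster argued that the oxazole ring on C5 would support developing negative charge. It reasoned that C1 should bond to C2 first, with N6 trailing toward C5. It expected C1-C2 to be the shorter distance at the transition state and N6-C5 the longer one. The forecaster reasoned that the diazo unit would have to distort as it lost its linearity. It thought the methyl group on C1 and the weak pull of the oxazole ring would change this little. The forecaster inferred from this a figure for the barrier, counted from the encounter complex. The forecaster concluded that long forming bonds and an unclosed ring would place the transition state early on the path.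

Geometry comes first. At the saddle point the reacting atoms form a ring of five atoms, and the carbonyl group on C1 is s-trans. The optimised structure has C1-C2 measuring 2.29 Å at the transition state. The forecast of 2.25 Å for C1-C2 turned out 0.04 Å too short, which counts as a hit. The other forming bond is N6-C5, and the calculation has N6-C5 measuring 2.24 Å. The forecast of 2.50 Å for N6-C5 turned out 0.26 Å too long. The path ends with C1-C2 measuring 1.50 Å at the product end of the path and N6-C5 measuring 1.43 Å.

Now the progress of the bonds. Along the path the bonds change in one stage. For this question, the bond orders are of Wiberg's kind, in the IAO basis and the charges are IAO charges, at B3LYP-D3(BJ)/def2-SVP. The bond order of C1-C2 at the transition state, 0.28, and that of N6-C5, 0.27, are about the same. The bonds inside the partners stand at a bond order of 1.23 for C1-N4 at the transition state, a bond order of 2.37 for C2-C5 and a bond order of 2.31 for N4-N6. C1-C2 has made 28% of its change in bond order, and N6-C5 has made 25% of its change in bond order. The computed structure carries a synchronicity of 0.94 at the transition state. On average the two forming bonds stand at 27% of their change in bond order at the transition state. As for the place on the path, the blind forecast that the transition state would be early holds: this is an early transition state.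

Between the partners, partner A has given up 0.10 e of charge at the transition state, and partner B has taken up 0.10 e of charge at the transition state. The atom C1 shows a charge of -0.11 e on C1 at the reactant end of the path, then a charge of -0.02 e on C1 at the transition state.

That leaves the energies. Here the level is ωB97M-V/def2-TZVP//B3LYP-D3(BJ)/def2-SVP in the gas phase, energies are told in electronic energy and a barrier is measured from the complex of the two partners, save where something else is named. The step as a whole comes out with a reaction energy that comes to -43.1 kcal/mol between the minima at the two ends of the path, in electronic energy at ωB97M-V/def2-TZVP//B3LYP-D3(BJ)/def2-SVP in the gas phase. Now the height of the climb. On the geometries optimised at B3LYP-D3(BJ)/def2-SVP, the saddle point's and those of the minima on both sides, the barrier in electronic energy above the complex of the two partners in the gas phase comes to 25.1 kcal/mol at B3LYP-D3(BJ)/def2-SVP, 23.5 kcal/mol at B3LYP-D3(BJ)/6-31G(d), 25.2 kcal/mol at B3LYP-D3(BJ)/def2-TZVP, 27.0 kcal/mol at ωB97X-D/6-311+G(d,p) and 25.8 kcal/mol at ωB97M-V/def2-TZVP. The blind forecast of 22.0 kcal/mol for the barrier in electronic energy above the complex of the two partners at ωB97M-V/def2-TZVP//B3LYP-D3(BJ)/def2-SVP in the gas phase turned out 3.8 kcal/mol too low.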